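I read the drawing first. Here is the difluoromethyl member: `C[C:2]([CH:8]=[CH2:9])=[CH2:7].FC(F)[CH:4]=[O:5]>>C[C:2]1=[CH:8][CH2:9][O:5][C@H:4](C(F)F)[CH2:7]1`. The diene `[CH2:9]=[CH:8][C:2](=[CH2:7])C` is the same in both members, with its methyl group on C2. C7 stands next to C2, and C9 is the far end of the diene. The aldehyde carbon C4 carries the difluoromethyl group. In the other member, `CC(=O)OC[CH:4]=[O:5]` carries an acetoxymethyl group on C4. That is the one change, and it sits on an atom that gains a bond.

I fix what must happen. Two bonds form, C7-C4 and C9-O5. C2-C8 rises to a double bond. C7-C2, C8-C9 and C4-O5 drop to a single bond.

Now the forecast. The forecaster reasoned that the barrier would hang on how electrophilic C4 was. The forecaster thought that two fluorines on the carbon bonded to C4 would pull strongly on the carbonyl. The forecaster expected a weaker pull from the acetoxymethyl group, mistakenly placing its ester oxygen one carbon further off, though that oxygen, like the fluorines, sits on the carbon bonded to C4. The forecaster expected the difluoromethyl member to have the lower barrier. It guessed a size for the gap too.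

Unless something else is named, barriers are counted from the separated molecules and given in electronic energy, in the gas phase, at ωB97M-V/def2-TZVP//B3LYP-D3(BJ)/def2-SVP. Each member's transition state is the exo one; the endo paths are not compared here. The blind forecast that the difluoromethyl member would have the lower barrier holds: the barrier in electronic energy above the separated molecules at ωB97M-V/def2-TZVP//B3LYP-D3(BJ)/def2-SVP in the gas phase for the difluoromethyl member, 18.9 kcal/mol, is lower than that for the acetoxymethyl member, 25.1 kcal/mol. On the size of the gap, the blind forecast of 3.0 kcal/mol for the gap by which the difluoromethyl member would lie below the other, both barriers taken in electronic energy above the separated molecules at ωB97M-V/def2-TZVP//B3LYP-D3(BJ)/def2-SVP in the gas phase, came out 3.2 kcal/mol too small. Going from one member to the other, the barrier in electronic energy above the separated molecules at ωB97M-V/def2-TZVP//B3LYP-D3(BJ)/def2-SVP in the gas phase of the acetoxymethyl member lies 6.2 kcal/mol above that of the difluoromethyl member.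

Next I go to the transition states. The bond orders are of Wiberg's kind, in the IAO basis, at B3LYP-D3(BJ)/def2-SVP. The group stands on C4. I ask about C7-C4 next, then C9-O5. At the transition state of the difluoromethyl member, C7-C4 is further along than C9-O5. Setting the two members side by side, the two members are about the same in the mean share of their change in bond order that the two forming bonds have made, the share of its change in bond order that C7-C4 has made and the share of its change in bond order that C9-O5 has made, all at the transition state. I place them on the path: the transition state is early in both members.

How evenly do the two forming bonds change? The synchronicity at the transition state of the difluoromethyl member, 0.78, is smaller than that at the transition state of the acetoxymethyl member, 0.84.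

I move on to where the step ends, at `CC1=CCO[C@H](C(F)F)C1` and `CC(=O)OC[C@H]1CC(C)=CCO1`. Each product has a ring of six atoms. The reaction energy in electronic energy between the separate, relaxed molecules of the two sides at ωB97M-V/def2-TZVP//B3LYP-D3(BJ)/def2-SVP in the gas phase for the difluoromethyl member, -34.6 kcal/mol, is lower than that for the acetoxymethyl member, -28.5 kcal/mol.

One check remains, the geometry's own level. The barrier in electronic energy above the separated molecules at B3LYP-D3(BJ)/def2-SVP in the gas phase for the acetoxymethyl member, 19.1 kcal/mol, is higher than that for the difluoromethyl member, 12.2 kcal/mol.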